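`COC(OC)[C:1](=[O:10])[CH:3]=[C:2]=[O:5].C1C[C:9](=[O:4])C1>>COC(OC)[C:1]1=[CH:3][C:2](=[O:5])[O:4][C:9]2(CCC2)[O:10]1`

`O=[N+]([O-])c1cccc([C:1]([CH:3]=[C:2]=[O:5])=[O:10])c1.C1C[C:9](=[O:4])C1>>O=[N+]([O-])c1cccc([C:1]2=[CH:3][C:2](=[O:5])[O:4][C:9]3(CCC3)[O:10]2)c1`

The two reactions drawn here belong to one class: read from left to right, each is a [4+2] cycloaddition of an alpha-oxoketene with a carbonyl compound to a 1,3-dioxin-4-one.

The two structures differ at one place, the group on C1: the dimethoxymethyl member has there a carbon bearing one hydrogen and two methoxy groups, and the 3-nitrophenyl member has a benzene ring with a nitro group meta to C1. Each reaction starts from an alpha-oxoketene. C1 is a ketone carbon double-bonded to O10, and it is joined through C3, a carbon bearing one hydrogen, to the ketene carbon C2, which is double-bonded to both C3 and O5. The partner is the same in both reactions: cyclobutanone, whose carbonyl carbon C9 is double-bonded to O4. Two bonds form, O10-C9 and C2-O4, and the drawing shows none that breaks. C1-C3 rises to a double bond, while O10-C1, C3-C2 and C9-O4 each drop to a single bond. The changed group stands on C1, an atom in neither new bond but directly next to O10, one end of O10-C9. In each product the six-membered ring runs C1, C3, C2, O4, C9, O10, with O5 as a carbonyl oxygen outside the ring on C2. C9 also belongs to the four-membered carbocycle of cyclobutanone, and the two rings share this one atom.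

Both levels use one set of geometries, optimised at B3LYP-D3(BJ)/def2-SVP; gaps of 1.0 kcal/mol or less are left uncalled; the zero of both barriers is the separated molecules; the kind of energy and the medium stay the same throughout: electronic energy, in the gas phase.

The dimethoxymethyl member comes to a barrier of 4.6 kcal/mol at M06-2X/def2-TZVP, the 3-nitrophenyl member to one of 3.3 kcal/mol, a gap of 1.3 kcal/mol with the 3-nitrophenyl member as the lower.

The barriers at ωB97M-V/def2-TZVP are 3.6 kcal/mol for the dimethoxymethyl member and 2.4 kcal/mol for the 3-nitrophenyl member: the two lie 1.2 kcal/mol apart, and the 3-nitrophenyl member has the lower barrier.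

The barriers move by -1.0 kcal/mol for the dimethoxymethyl member and by -0.9 kcal/mol for the 3-nitrophenyl member between M06-2X/def2-TZVP and ωB97M-V/def2-TZVP; taken as the 3-nitrophenyl member's barrier less the dimethoxymethyl member's, the gap is -1.3 kcal/mol at M06-2X/def2-TZVP and -1.2 kcal/mol at ωB97M-V/def2-TZVP, a move of 0.1 kcal/mol.

Among 628 counted pairs that 377 reactions of the class form, a gap moves by 0.3 kcal/mol in the median where a barrier moves by 1.3 kcal/mol (sizes alone), and by 0.6 kcal/mol or less in eight pairs of ten; among the 302 pairs with a called gap at M06-2X/def2-TZVP the order is the same at ωB97M-V/def2-TZVP for 245, the other way round for none and too close to call for 57; the count takes in this pair too.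

When a further pair of the class is taken up, carry the gap over from M06-2X/def2-TZVP to ωB97M-V/def2-TZVP unchanged and allow 0.6 kcal/mol, which covers eight cases of ten; a barrier by itself moves by 1.3 kcal/mol in the median, at least twice as far as a gap (0.3 kcal/mol); what is counted is what the change of level does to a pair's gap, not the error of either level.

Here the gap moves by 0.1 kcal/mol, which is within the allowance of 0.6 kcal/mol; the order of the two holds, with the 3-nitrophenyl member the lower at M06-2X/def2-TZVP as at ωB97M-V/def2-TZVP.

How often such an estimate holds was counted on some computed cases of the class; for further cases it may hold less often.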